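`O=[C:7]=[C:5](F)F.FC(F)(F)[C:6]#[C:8]Oc1ccccc1`

One group changes and nothing else: the group on C8 is phenoxy in one member and trimethylsiloxy in the other. I write out the phenoxy reaction: `O=[C:7]=[C:5](F)F.FC(F)(F)[C:6]#[C:8]Oc1ccccc1>>O=[C:7]1[C:5](F)(F)[C:8](Oc2ccccc2)=[C:6]1C(F)(F)F`. The trimethylsiloxy reaction goes beside it: `O=[C:7]=[C:5](F)F.C[Si](C)(C)O[C:8]#[C:6]C(F)(F)F>>C[Si](C)(C)O[C:8]1=[C:6](C(F)(F)F)[C:7](=O)[C:5]1(F)F`. The partner `O=[C:7]=[C:5](F)F` is the same molecule in both. In it, C7 carries the oxygen and C5 carries two fluorines. The other partner has a triple bond between C6 and C8. It carries a trifluoromethyl group on C6 and the varied group, through its oxygen, on C8. Where does the change sit? Directly on a reacting atom. C8 gains a bond to C5, and C6 gains a bond to C7. So two bonds form: C5-C8 and C7-C6. The product holds a four-membered ring.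

Three things are open for me. What does the swap do to the barrier? What does it do to each new bond at the transition state? Where does the step end? I commit to no answer yet and take them in turn.

The barrier comes first. Unless the sentence names something else, read every energy as electronic energy at ωB97M-V/def2-TZVP on geometries from B3LYP-D3(BJ)/def2-SVP in the gas phase and every barrier as measured from the complex of the two partners. With that fixed, I set the members side by side: from the trimethylsiloxy member to the phenoxy member the barrier in electronic energy above the complex of the two partners at ωB97M-V/def2-TZVP//B3LYP-D3(BJ)/def2-SVP in the gas phase goes up by 2.0 kcal/mol, from 6.6 kcal/mol to 8.6 kcal/mol.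

Now the transition states. The bond orders are of Wiberg's kind, in the IAO basis, at B3LYP-D3(BJ)/def2-SVP. The group stands on C8. The bond to ask about now is C5-C8. How long is it in each member? The trimethylsiloxy saddle point has lengths of 3.05 Å for C5-C8 and 2.17 Å for C7-C6 at the transition state of the trimethylsiloxy member. The phenoxy saddle point has lengths of 3.06 Å for C5-C8 and 2.11 Å for C7-C6 at the transition state of the phenoxy member. I note the shared findings once: the two members are about the same in the C5-C8 distance, the mean share of their change in bond order that the two forming bonds have made and the synchronicity, all at the transition state.

C7-C6 is the other new bond. It ends on C6, the neighbour of C8. Does it differ between the members? C7-C6 at the transition state of the trimethylsiloxy member, 2.17 Å, is longer than that bond at the transition state of the phenoxy member, 2.11 Å.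

Within each member, which new bond has come further? C7-C6 is further along than C5-C8 at the transition state of the trimethylsiloxy member, and at the transition state of the phenoxy member, C5-C8 is less advanced than C7-C6. Where on the path do the two saddle points stand? The transition state is early in both members.

Where does the step end, once the ring is closed? The reaction energy in electronic energy between the minima at the two ends of the path at ωB97M-V/def2-TZVP//B3LYP-D3(BJ)/def2-SVP in the gas phase for the trimethylsiloxy member, -79.7 kcal/mol, and that for the phenoxy member, -79.4 kcal/mol, are about the same.

I look at both barriers once more, on the geometries' own level. The calculation gives the trimethylsiloxy member a barrier of 4.9 kcal/mol in electronic energy above the complex of the two partners at B3LYP-D3(BJ)/def2-SVP in the gas phase for the trimethylsiloxy member. For the phenoxy member it gives a barrier of 6.1 kcal/mol in electronic energy above the complex of the two partners at B3LYP-D3(BJ)/def2-SVP in the gas phase for the phenoxy member.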